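A: Seeing only `CO[CH2:5][C:2]([NH2:7])=[O:9]` going to `[H]/[N:7]=[C:2]1\[O:9][C@@H:5]1OC` and `[H][H]`, the forecaster thought of a dehydrogenation tied to a ring closure. Four bonds are involved: C5-H5 breaks, N7-H7 breaks, H5-H7 forms, and C5-O9 closes a ring of three atoms.

B: And what did it make of the cost?

A: The forecaster reasoned that joining a hydride-like hydrogen and a proton-like hydrogen while building a small ring would demand a severe electronic reorganisation. It expected the methoxy group on C5 to ease the departure of the hydride-like hydrogen. It also expected the nitrogen lone pair to help the carbonyl oxygen attack, so the barrier should sit somewhat below the worst cases of this kind.

B: What about the position of the saddle point?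

A: The forecaster judged that the product would lie high above the amide, so the transition state should look like the product. The bond from C5 to its hydrogen was expected to be stretched past its normal length. The ring bond was expected to stay long at the saddle, because the forecaster thought that C5 must gain cationic character by giving up its hydride.

B: Then the geometry. What are the distances in the six-membered arrangement of reacting atoms?

A: The calculation gives H5-H7 at 0.88 Å and C5-O9 at 2.18 Å and C5-H5 at 1.90 Å and N7-H7 at 1.58 Å at the transition state. For reference, the starting amide has C5-H5 measuring 1.11 Å at the reactant end of the path, and the closed ring has C5-O9 measuring 1.53 Å at the product end of the path.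

B: How far have the bonds changed in electronic terms?

A: A word on definitions: the bond orders are of Wiberg's kind, in the IAO basis and the charges are IAO charges, at B3LYP-D3(BJ)/def2-SVP. By that yardstick, C5-H5 stands at 81% of its change in bond order at the transition state, and C5-O9 stands at 22% of its change in bond order. On the sequence, along the path C5-H5 changes before C5-O9.

B: Does C5 carry positive charge at the saddle?

A: The calculation finds C5 with a charge of -0.08 e at the reactant end of the path and then C5 with a charge of 0.21 e at the transition state. Its departing hydrogen appears as H5 with a charge of -0.14 e.

B: Which motions carry the system across the top?

A: The saddle has a single imaginary frequency of 978i cm-1. In that mode, of the stretching of the four forming and breaking bonds in the imaginary mode, C5-H5 makes up 45%, and of the stretching of the four forming and breaking bonds in the imaginary mode, N7-H7 makes up 43%.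

B: Now the energies. Under what convention?

A: For the convention, what follows is electronic energy at ωB97M-V/def2-TZVP on geometries from B3LYP-D3(BJ)/def2-SVP in the gas phase wherever nothing else is named, with each barrier counted from the minimum at the reactant end of the path. The calculation gives a barrier of 90.5 kcal/mol in electronic energy above the minimum at the reactant end of the path at ωB97M-V/def2-TZVP//B3LYP-D3(BJ)/def2-SVP in the gas phase. The step ends with a reaction energy of 63.7 kcal/mol in electronic energy between the minima at the two ends of the path at ωB97M-V/def2-TZVP//B3LYP-D3(BJ)/def2-SVP in the gas phase.

B: Go through the guesses one at a time, starting with the height.

A: On the height, the blind forecast of 96.0 kcal/mol for the barrier in electronic energy above the minimum at the reactant end of the path at ωB97M-V/def2-TZVP//B3LYP-D3(BJ)/def2-SVP in the gas phase came out 5.5 kcal/mol too high.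

B: And the place of the saddle along the path?

A: There, the blind forecast that the transition state would be late holds: the saddle point is late.

B: The ring bond?

A: For its length, the blind forecast of 1.95 Å for C5-O9 at the transition state came out 0.23 Å too short.

B: And the bond from carbon to hydrogen?

A: For that one, the forecast of 1.48 Å for C5-H5 came out 0.42 Å too short.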